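Everything to be made and broken stands in the labelled scheme: `Cl[C:4](=[CH2:7])[CH:1]=[O:3].C1CO[CH:6]=[CH:9]C1>>Cl[C:4]1=[CH:1][O:3][C@@H:6]2OCCC[C@@H:9]2[CH2:7]1`. Two new bonds have to be made, C7-C9 and O3-C6. Nothing has to be cut outright, and the other changes are changes of bond order. C7-C4 drops to a single bond, C1-O3 drops to a single bond, and C9-C6 drops to a single bond, while C4-C1 rises to a double bond.

On the left stand two small molecules. `[CH2:7]=[C:4](Cl)[CH:1]=[O:3]` is an aldehyde with three carbons. C1 is the aldehyde carbon, double-bonded to O3 and carrying one hydrogen. Next to it stands C4, which carries the chlorine and is double-bonded to C7, a methylene end. The atoms O3, C1, C4 and C7 make a chain of double, single and double bonds, and O3 and C7 are its two ends.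

`[CH:9]1=[CH:6]OCCC1` is a six-membered ring with one oxygen and one carbon-carbon double bond, the one between C6 and C9. C6 is bonded to the ring oxygen and carries one hydrogen. C9 is bonded to a ring methylene group and also carries one hydrogen. Neither atom carries any other group.

The step drawn here, read from left to right, is a hetero-Diels-Alder reaction of a heterodiene with an alkene.

Now follow the atoms across. The methylene end C7 bonds to C9, and O3 bonds to C6, so a new ring closes through C4, C1, O3, C6, C9 and C7. The product `Cl[C:4]1=[CH:1][O:3][C@@H:6]2OCCC[C@@H:9]2[CH2:7]1` has two six-membered rings that share the bond between C6 and C9, and each of those rings holds one oxygen. The chlorine stays on C4, which is now double-bonded to C1. C1 keeps its hydrogen and is now singly bonded to O3. C7 has become a methylene group between C4 and C9. C6 now carries two oxygens, O3 and the oxygen of the old ring, which makes it an acetal carbon. C6 and C9 are both stereocentres as drawn, each with one hydrogen.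

At the saddle point the reacting atoms form a ring of six atoms, and the shape is exo. In the calculation the path was followed from that saddle point down to both ends. How far have C7-C9 and O3-C6 come at the saddle point?

How far a bond has come means the share that it has made of its change in Wiberg bond order between the path's two ends; energies are electronic, at B3LYP-D3(BJ)/def2-SVP, in the gas phase, counted from the complex of the two partners. The barrier comes to 22.7 kcal/mol, the reaction energy to -26.2 kcal/mol. The saddle point in numbers: C7-C9 1.95 Å (bond order 0.53) and O3-C6 2.41 Å (bond order 0.17). There the two forming bonds have come 36% of their way on the mean; in its class, 165 steps computed alike, the median is 35% and eight of ten lie between 28% and 42%: this step lies inside that span. These steps split at their median reaction energy, -29.0 kcal/mol: the more downhill half has its saddle points at a median of 30%, the other half at 39%: in this class the bonds have come less far at the saddle points of the more downhill steps; this step is of the less downhill half. Its class beside two others computed alike, in the order of their median reaction energies; each gives that median and the median of how far the bonds have come at the saddle points: a 1,3-dipolar cycloaddition of a nitrile oxide to an alkene, 1,461 steps: -34.6 kcal/mol, 26%; this step's class, 165 steps: -29.0 kcal/mol, 35%; a Cope rearrangement, 509 steps: -2.0 kcal/mol, 49%. In 63 of every 100 steps of this step's class the bond that stands in C7-C9's place is further along at the saddle point than the one in O3-C6's, in 0 the other way round; in 37 the two are level or no call can be made; in this step C7-C9 is the further along. Within 7 points of the median of this step's class: there lie eight of ten or more of its steps, and so much a next step of the class has to allow for; less far the more downhill that next step is. At the more reliable ωB97M-V/def2-TZVP the median reaction energy for the 1,3-dipolar cycloaddition of a nitrile oxide to an alkene would be about -45 kcal/mol in place of -34.6 kcal/mol.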